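Start with what hangs on the reacting atoms. In `COC(=O)C[C:7]#[N+:5][S-:9]` the carbon C7 carries a methylene group, and that methylene group leads on to the ester group. Next to C7 stands N5 with a formal plus charge, and next to N5 stands S9 with a formal minus charge. In `FC(F)(F)[C:8]#[CH:1]` the two alkyne carbons carry different groups: C8 bears the trifluoromethyl group and C1 bears a single hydrogen.

The whole reaction as drawn is `COC(=O)C[C:7]#[N+:5][S-:9].FC(F)(F)[C:8]#[CH:1]>>COC(=O)C[c:7]1[n:5][s:9][cH:1][c:8]1C(F)(F)F`.

As drawn, from left to right, this step is a 1,3-dipolar cycloaddition of a nitrile sulfide to an alkyne.

Two new bonds form in this drawing: C7-C8, which joins the carbon with the side chain to the carbon with the trifluoromethyl group, and S9-C1, which joins the sulfur to the carbon with the hydrogen. The product has a five-membered ring with one nitrogen and one sulfur in it. The ester-bearing side chain and the trifluoromethyl group stay as they are and end up on neighbouring ring carbons.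

The saddle point and the minima on both sides were optimised at B3LYP-D3(BJ)/def2-SVP, and every other level here is a single point on those geometries. A synthetic chemist reading this has plain questions. How high is the barrier at the level of the geometry? What number does each other level give for the same saddle point? And how much energy does each level give for the whole step?

Barriers are counted from the separated molecules; unless something else is named they are given in electronic energy, in the gas phase, at B3LYP-D3(BJ)/def2-SVP. The calculation finds a barrier in electronic energy above the separated molecules at B3LYP-D3(BJ)/def2-SVP in the gas phase that comes to 1.1 kcal/mol. Starting from the complex of the two partners, the path has a barrier in electronic energy above the complex of the two partners at B3LYP-D3(BJ)/def2-SVP in the gas phase that comes to 9.5 kcal/mol. Counted from the complex of the two partners the barrier in electronic energy at B3LYP-D3(BJ)/def2-SVP in the gas phase is 8.4 kcal/mol higher than counted from the separated molecules. The depth of the complex is no sharp number here: in a double-zeta basis close partners borrow each other's basis functions, and that lowers both the complex and the transition state by a few kcal/mol against the separated molecules. For the whole step, this optimisation comes with a -90.5 kcal/mol reaction energy in electronic energy between the separate, relaxed molecules of the two sides at B3LYP-D3(BJ)/def2-SVP in the gas phase.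

Now to the other levels, one at a time, beginning with the one that keeps the same basis set. What does it give on these geometries? On those geometries the path has a barrier in electronic energy above the separated molecules at PBE0-D3(BJ)/def2-SVP//B3LYP-D3(BJ)/def2-SVP in the gas phase that comes to 0.9 kcal/mol. From the complex of the two partners there is a barrier in electronic energy above the complex of the two partners at PBE0-D3(BJ)/def2-SVP//B3LYP-D3(BJ)/def2-SVP in the gas phase that comes to 8.6 kcal/mol. Going from B3LYP-D3(BJ)/def2-SVP to PBE0-D3(BJ)/def2-SVP//B3LYP-D3(BJ)/def2-SVP, in electronic energy in the gas phase, moves the barrier, counted from the separated molecules, by 0.2 kcal/mol, which counts as about the same. The whole step then carries a -100.5 kcal/mol reaction energy in electronic energy between the separate, relaxed molecules of the two sides at PBE0-D3(BJ)/def2-SVP//B3LYP-D3(BJ)/def2-SVP in the gas phase.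

The last level brings another functional and another basis set at once. What does it give for this saddle point? On the same geometries the path has a barrier in electronic energy above the separated molecules at ωB97X-D/6-311+G(d,p)//B3LYP-D3(BJ)/def2-SVP in the gas phase that comes to 6.9 kcal/mol. Going from B3LYP-D3(BJ)/def2-SVP to ωB97X-D/6-311+G(d,p)//B3LYP-D3(BJ)/def2-SVP, in electronic energy in the gas phase, raises the barrier, counted from the separated molecules, by 5.8 kcal/mol. For the whole step, the same single points give a -91.2 kcal/mol reaction energy in electronic energy between the separate, relaxed molecules of the two sides at ωB97X-D/6-311+G(d,p)//B3LYP-D3(BJ)/def2-SVP in the gas phase.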